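`C[CH2:9][OH:7].CC(C)(C)OC[CH:5]=[O:8]`

Start with the drawing. C9 of the alcohol carries a methyl group, the hydroxyl oxygen O7 with its H7, and H9. C5 of the aldehyde is the carbonyl carbon, double-bonded to O8. Next to C5 sits a methylene group, and through an ether oxygen that methylene carries a tert-butyl group.

The reaction as drawn: `C[CH2:9][OH:7].CC(C)(C)OC[CH:5]=[O:8]>>C[CH:9]=[O:7].CC(C)(C)OC[CH2:5][OH:8]`.

The step drawn here, read from left to right, is an uncatalysed transfer of two hydrogens from an alcohol to a carbonyl group.

Two bonds form, H9-C5 and H7-O8, and two break, H9-C9 and O7-H7. C9-O7 rises to a double bond and C5-O8 drops to a single bond.

What should this cost? The forecaster pictured both transfers in one concerted motion through a cyclic arrangement. One would expect a partly charge-separated transition state here, with no metal or acid to polarize the carbonyl. H9 should be only weakly bound to either carbon at that point. The tert-butoxy group should make C5 somewhat more electrophilic and lower the barrier a little. For the overall energy, the forecaster argued that the bond count is balanced and that the net change should be small. The forecaster reasoned that the alkoxy substituent destabilizes the aldehyde more than the alcohol it gives, and that the step should run downhill.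

Now for energies. For everything below, the level is ωB97M-V/def2-TZVP//B3LYP-D3(BJ)/def2-SVP in the gas phase, the energies are given in electronic energy and a barrier is counted from the separated molecules, unless something else is named.

For the climb to the saddle point, the calculation gives a 25.3 kcal/mol barrier at ωB97M-V/def2-TZVP//B3LYP-D3(BJ)/def2-SVP in the gas phase, in electronic energy, above the separated molecules.

The blind forecast of 40.0 kcal/mol for the barrier in electronic energy above the separated molecules at ωB97M-V/def2-TZVP//B3LYP-D3(BJ)/def2-SVP in the gas phase was 14.7 kcal/mol too high.

Where does the count start? The separated molecules are one zero, and the complex that the two partners form is another. Taking that second zero, the same saddle point comes out with a 30.0 kcal/mol barrier at ωB97M-V/def2-TZVP//B3LYP-D3(BJ)/def2-SVP in the gas phase, in electronic energy, above the complex of the two partners.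

The level that made the geometries states the distance between the two zeros on its own terms.

Counted from the complex of the two partners the barrier in electronic energy at B3LYP-D3(BJ)/def2-SVP in the gas phase is 7.4 kcal/mol higher than counted from the separated molecules. One caution: in a basis of this size each partner borrows the other's basis functions once the two are close, which lowers the complex and the transition state by a few kcal/mol against the separated molecules (basis-set superposition).

Next question: what does the choice of level do on fixed structures?

Side by side, one set of structures, the saddle point and the minima on both sides as optimised at B3LYP-D3(BJ)/def2-SVP, gives a barrier in electronic energy above the separated molecules in the gas phase of 16.5 kcal/mol at B3LYP-D3(BJ)/def2-SVP, 24.7 kcal/mol at B3LYP/6-31G(d), 24.5 kcal/mol at ωB97X-D/6-311+G(d,p) and 25.3 kcal/mol at ωB97M-V/def2-TZVP.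

Each of these can also be read as a shift from the starting level.

In electronic energy in the gas phase, the change from B3LYP-D3(BJ)/def2-SVP to B3LYP/6-31G(d)//B3LYP-D3(BJ)/def2-SVP raises the barrier, counted from the separated molecules, by 8.2 kcal/mol.

In electronic energy in the gas phase, the change from B3LYP-D3(BJ)/def2-SVP to ωB97X-D/6-311+G(d,p)//B3LYP-D3(BJ)/def2-SVP raises the barrier, counted from the separated molecules, by 8.0 kcal/mol.

Continuum media come last.

At B3LYP-D3(BJ)/def2-SVP, in electronic energy, a conductor-like polarizable continuum model of toluene in place of the gas phase raises the barrier, counted from the separated molecules, by 1.4 kcal/mol.

At B3LYP-D3(BJ)/def2-SVP, in electronic energy, a conductor-like polarizable continuum model of acetonitrile in place of the gas phase raises the barrier, counted from the separated molecules, by 2.4 kcal/mol.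

At B3LYP-D3(BJ)/def2-SVP, in electronic energy, the SMD (solvation model based on density) continuum model of acetonitrile in place of the gas phase raises the barrier, counted from the separated molecules, by 1.8 kcal/mol.

Finally, where the step leads.

The step has a reaction energy of -4.0 kcal/mol at ωB97M-V/def2-TZVP//B3LYP-D3(BJ)/def2-SVP in the gas phase, in electronic energy, between the minima at the two ends of the path.

The same path shows a reaction energy of -4.3 kcal/mol at B3LYP-D3(BJ)/def2-SVP in the gas phase, in electronic energy, between the minima at the two ends of the path.

The two sides show a reaction energy of -4.7 kcal/mol at ωB97M-V/def2-TZVP//B3LYP-D3(BJ)/def2-SVP in the gas phase, in electronic energy, between the separate, relaxed molecules of the two sides.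

The blind forecast of -3.0 kcal/mol for the reaction energy in electronic energy between the separate, relaxed molecules of the two sides at ωB97M-V/def2-TZVP//B3LYP-D3(BJ)/def2-SVP in the gas phase was 1.7 kcal/mol too high, which counts as a hit.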